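`CC(C)/[CH:5]=[CH:9]/[CH2:7][B:4](C)C`

Notes to self on this boron step. Start with the drawing. On the left, B4 carries two methyl groups and sits on the methylene carbon C7. C7 is bonded to C9, and C9 is joined by a double bond to C5, which bears the isopropyl group. On the right, C5 holds boron, the isopropyl group and C9, while C7 is a terminal methylene doubly bonded to C9.

The step as drawn: `CC(C)/[CH:5]=[CH:9]/[CH2:7][B:4](C)C>>CC(C)[C@H:5]([B:4](C)C)[CH:9]=[CH2:7]`.

The step drawn here, read from left to right, is a 1,3-borotropic shift of an allylboron compound.

Reading the two sides against each other, B4-C5 forms and B4-C7 breaks. C7-C9 rises to a double bond, and C9-C5 drops to a single bond.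

What to expect from these structures alone? The forecaster pictured the empty orbital on boron overlapping the allyl pi system as the old bond stretched. It reasoned that no full bond cleavage would be needed ahead of bond formation. The forecaster judged the shift easy in itself. The isopropyl group on C5 should raise the transition state somewhat as boron arrives at that secondary carbon. The forecaster reasoned that giving up the internal disubstituted alkene for a terminal one would cost energy. Boron on the secondary carbon was thought to pay against the isopropyl group as well. The forecaster concluded that the forward shift would run uphill.

Now the numbers. What follows is electronic energy at ωB97M-V/def2-TZVP on geometries from B3LYP-D3(BJ)/def2-SVP in the gas phase wherever nothing else is named, with each barrier counted from the reactant at its lowest located minimum.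

For the climb itself, the calculation arrives at a 12.0 kcal/mol barrier in electronic energy above the reactant at its lowest located minimum at ωB97M-V/def2-TZVP//B3LYP-D3(BJ)/def2-SVP in the gas phase.

The blind forecast of 14.0 kcal/mol for the barrier in electronic energy above the reactant at its lowest located minimum at ωB97M-V/def2-TZVP//B3LYP-D3(BJ)/def2-SVP in the gas phase was 2.0 kcal/mol too high, which counts as a hit.

From where is the climb counted? The alternative zero gives a 12.0 kcal/mol barrier in electronic energy above the minimum at the reactant end of the path at ωB97M-V/def2-TZVP//B3LYP-D3(BJ)/def2-SVP in the gas phase.

Next question: what happens when the method changes? With the saddle point and the minima on both sides kept as optimised at B3LYP-D3(BJ)/def2-SVP, the barrier in electronic energy above the reactant at its lowest located minimum in the gas phase comes to 14.5 kcal/mol at B3LYP-D3(BJ)/def2-SVP, 14.7 kcal/mol at B3LYP-D3(BJ)/6-31G(d), 10.6 kcal/mol at M06-2X/6-311+G(d,p), 10.6 kcal/mol at M06-2X/def2-TZVP and 12.0 kcal/mol at ωB97M-V/def2-TZVP.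

Taken one at a time, going from B3LYP-D3(BJ)/def2-SVP to B3LYP-D3(BJ)/6-31G(d)//B3LYP-D3(BJ)/def2-SVP, in electronic energy in the gas phase, moves the barrier, counted from the reactant at its lowest located minimum, by 0.2 kcal/mol, which counts as about the same.

Next, going from B3LYP-D3(BJ)/def2-SVP to M06-2X/6-311+G(d,p)//B3LYP-D3(BJ)/def2-SVP, in electronic energy in the gas phase, lowers the barrier, counted from the reactant at its lowest located minimum, by 3.9 kcal/mol.

Then going from B3LYP-D3(BJ)/def2-SVP to M06-2X/def2-TZVP//B3LYP-D3(BJ)/def2-SVP, in electronic energy in the gas phase, lowers the barrier, counted from the reactant at its lowest located minimum, by 3.9 kcal/mol.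

Last note: where the step leads.

The shift ends on a reaction energy in electronic energy between the minima at the two ends of the path at ωB97M-V/def2-TZVP//B3LYP-D3(BJ)/def2-SVP in the gas phase that comes to 1.8 kcal/mol.

The calculation also has a reaction energy in electronic energy between the minima at the two ends of the path at B3LYP-D3(BJ)/def2-SVP in the gas phase that comes to 2.4 kcal/mol.

The two sides show a reaction energy in electronic energy between the separate, relaxed molecules of the two sides at ωB97M-V/def2-TZVP//B3LYP-D3(BJ)/def2-SVP in the gas phase that comes to 1.9 kcal/mol.

The blind forecast of 5.0 kcal/mol for the reaction energy in electronic energy between the separate, relaxed molecules of the two sides at ωB97M-V/def2-TZVP//B3LYP-D3(BJ)/def2-SVP in the gas phase was 3.1 kcal/mol too high.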